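Two molecules are drawn: an aldehyde whose alkene carbon next to the formyl group carries bromine and ends in a methylene group, and a five-membered cyclic enol ether.

`Br[C:1](=[CH2:3])[CH:9]=[O:7].C1C[CH:2]=[CH:6]O1>>Br[C:1]1=[CH:9][O:7][C@@H:2]2CCO[C@@H:6]2[CH2:3]1`

Two bonds form, C3-C6 and O7-C2, and a six-membered ring with one oxygen is fused onto the five-membered ring. In the calculation where the path begins, the two partners lie side by side in one complex.

Atom by atom, the IAO charge, at B3LYP-D3(BJ)/def2-SVP, in e at the reactant end of the path, then at the transition state, then at the product end: C3 -0.24, -0.22, -0.25; C1 -0.10, -0.14, -0.14; C9 0.26, 0.15, 0.05; O7 -0.39, -0.43, -0.34; C6 0.06, 0.06, 0.09; C2 -0.23, -0.07, 0.08.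

C9 is the formyl carbon, placed between the carbonyl oxygen O7 and the bromine-bearing carbon C1. For this atom the charges show that among the labelled atoms C9 has become more negative by 0.11 e on the way to the transition state, more than any other.

C2 is the ring alkene carbon of the enol ether that has a methylene group as its ring neighbour, the other alkene carbon being the one bonded to the ring oxygen. In the computed charges, on the way to the transition state C2 has become more positive by 0.16 e: the largest such shift among the labelled atoms.

About half of the shift in charge on the labelled atoms is done by the transition state.

Again reactant end, transition state, product end of the path: the Wiberg orders (IAO basis, at B3LYP-D3(BJ)/def2-SVP) of the bonds that change: C3-C6 0.00, 0.47, 0.98; O7-C2 0.01, 0.26, 0.92; C1-C9 1.02, 1.32, 1.78; C3-C1 1.86, 1.38, 1.03; C9-O7 1.86, 1.55, 1.07; C6-C2 1.83, 1.39, 0.97.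

C3-C6 joins the methylene end of the bromoalkene to the alkene carbon beside the ring oxygen, while O7-C2 joins the carbonyl oxygen to the other alkene carbon. At the endo transition state, where the reacting atoms form a ring of six, among the bonds that form or break the one furthest along at the transition state is C3-C6, which forms, at 47% of its change in bond order; the one least far along is O7-C2, which forms, at 28%.

The Wiberg orders of an atom's own changing bonds, summed at the reactant end of the path, then at the transition state, then at the product end: C9 (C1-C9 and C9-O7): 2.88, 2.87, 2.85, with less than 0.10 between the three; C2 (O7-C2 and C6-C2): 1.84, 1.65, 1.89, with its lowest value at the transition state.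

For the two molecules, the aldehyde and the enol ether, the calculation gives a barrier in electronic energy above the separated molecules at ωB97M-V/def2-TZVP//B3LYP-D3(BJ)/def2-SVP in the gas phase that comes to 24.9 kcal/mol.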